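The step as drawn is `OC[C@@H]1[C@H](CO)C2=C[C@@](C[C@H]2[C@@H](C)CC1)(C[OH:5])C.C1CCCN1c1cc[n+:2]([C:3](C(C)C)=O)cc1.C(C)(C(=O)[O-:4])C>>OC[C@@H]1C2=C[C@](C[O:5][C:3](=O)C(C)C)(C[C@H]2[C@@H](C)CC[C@@H]1CO)C.CC(C)C(=O)[OH:4].C1CCN(c2cc[n:2]cc2)C1`. The substrate on the left is a five-membered ring fused to a seven-membered ring, and it bears three hydroxymethyl groups. The group containing O5 and its hydrogen, H5, stands on the quaternary carbon of the five-membered ring. In the isobutyryl pyrrolidinopyridinium, the acyl carbon C3 is bonded to the ring nitrogen N2, which bears the formal positive charge. The isobutyrate bears the formal negative charge, and O4 is its reacting oxygen. On the right stand the ester with O5 bonded to C3, the acid with the former H5 on O4, and the neutral pyrrolidinopyridine. O5-C3 and H5-O4 form; C3-N2 and O5-H5 break. The change drawn is an acyl transfer from an acyl pyridinium ion to an alcohol, with a carboxylate taking the proton.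

The forecaster had the structures, the changing bonds, the method and what was asked, but no number. The forecaster pictured the reactants as a tight ion pair with the carboxylate held against the cation. It reasoned that electrostatics should stabilise this pair strongly, and that the transition state would have to pull the carboxylate partly away from the ring. The forecaster judged that charge would not separate fully because the carboxylate should stay near the oxygen gaining positive charge. The forecaster assessed the barrier from this balance, in which charge should neutralise across the step. It reasoned that O5 should become much more acidic as it bonds to C3. The forecaster thought the carboxylate a good base. It expected H5 near the midpoint between O5 and O4, slightly nearer O4.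

Energies and coordinates are those of OrbMol v2 (a neural network potential). The potential was fitted to ωB97M-V/def2-TZVPD. The electronic energies were corrected by a small network taught on similar steps at the potential's target DFT level. Values are gas-phase electronic energy, counted from the minimum at the start of the path; at the start of the path the molecules form one complex. For the height of the saddle point, the calculation yields a 6.0 kcal/mol barrier. The blind forecast of 12.0 kcal/mol for the barrier ended up 6.0 kcal/mol too high. The overall change carries an energy change of -14.6 kcal/mol, between the path's two minima, where the products stay together as one complex. Only one starting arrangement and conformer of the partners was followed.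

GFN2-xTB yielded the Wiberg bond orders. The acyl carbon carries O5-C3 measuring 1.86 Å at the saddle and C3-N2 measuring 1.56 Å at the saddle. Across the same two contacts the optimised structure has an O5-C3 bond order of 0.37 and a C3-N2 bond order of 0.78. For comparison, the calculation puts these two bonds at O5-C3 measuring 1.37 Å at the path's product end and C3-N2 measuring 1.48 Å at the reactant end. Around H5, the computed structure has an H5-O4 bond order of 0.34 in the transition structure and an O5-H5 bond order of 0.49. On the O4 side of H5 stand H5-O4 measuring 0.99 Å at the product end of the path and H5-O4 measuring 1.29 Å at the saddle. The guess of 1.18 Å for H5-O4 came out 0.11 Å too short. On the O5 side stand O5-H5 measuring 1.00 Å at the reactant end of the path and O5-H5 measuring 1.13 Å at the saddle. The forecast of 1.25 Å for O5-H5 was 0.12 Å too long. Zero-point energy is not part of the electronic energies, while a hydrogen moves in this step. The drawing leaves out a hydrogen bond from a hydroxyl hydrogen that stays on its atom to O4, present at all three points. At the end of this path the pyridine has left the carbon; a shallow tetrahedral adduct on the way is not ruled out at the reference level.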